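Bonds first, and this is the step they belong to: `[Rh+2:1]<-1<-2<-3<-4(<-[cH]5[cH]4[cH-]1[cH]2[cH]53)([O:3]C(=[O:5])C(C)(C)C)<-[n:6]1c(nncc1-c1[cH:4]cccc1C)NCc1n[nH]c(-c2ccccc2)c1>>[Rh+2:1]1<-2<-3<-4<-5(<-[O:3]=C([OH:5])C(C)(C)C)(<-[cH]6[cH]5[cH-]4[cH]3[cH]26)<-[n:6]2c(nncc2-c2[c:4]1cccc2C)NCc1cc(-c2ccccc2)[nH]n1`

In the drawing Rh1-C4 and H4-O5 form while C4-H4 breaks. The change drawn is a metalation of an aromatic carbon by rhodium, with the proton passed to a bound carboxylate. In the starting complex Rh1 bears cyclopentadienyl and pivalate. The pivalate sits on the metal through O3, and its other oxygen, O5, hangs free. Also on Rh1 is N6, a ring nitrogen of the triazine. Flanking N6 are a carbon with an amino link, whose methylene leads to a pyrazole carrying a phenyl group, and a carbon with the aryl ring. That aryl ring holds C4, with its H4, at an ortho position and a methyl group at the opposite ortho position. At the start C4 is within reach of Rh1, a contact that is not drawn. OrbMol v2 (a neural network potential) provided the structures and energies. The complex is a cation with one charge, computed without a counterion. In the final form, C4 sits on Rh1, which completes a ring through Rh1, C4, the neighbouring aryl carbon, the triazine carbon and N6. The pivalate has become pivalic acid, held through O3 and with the former H4 on O5.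

The forecaster had the structures, the kind of step and a remark on the starting form, and no number. It read the metal as a cationic, electron-poor centre with an unsubstituted ring, electrophilic and uncrowded, and it took the lean of C4 against Rh1 to mean that much of the cost of opening a site had already been paid. O5 looked well placed to pull H4 through a compact ring-like arrangement, and pivalate counted as a fairly strong internal base, which together pointed to a modest barrier. Against that, it reasoned that forming the metallacycle forced the aryl to turn toward the triazine plane, pressing the remaining ortho methyl against the triazine ring hydrogen, and that this twist strain added to the cost at the saddle and persisted in the product. The product, in its view, gained a strong metal-aryl bond and kept the neutral acid on the metal through its carbonyl oxygen, but it lost the anionic carboxylate bond and still paid the strain, which left the step slightly uphill. It pictured the saddle as fairly late in metal-carbon bonding, with the bond from Rh1 to C4 almost formed and the proton in mid-flight.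

Now the calculation. OrbMol v2 was fitted to ωB97M-V/def2-TZVPD; a small network taught at this level on similar steps corrected the electronic energies. Zero-point energy is left out of the electronic energies, while a hydrogen moves in this step. Counting starts at the starting form, with gas-phase electronic energy. The computation yields a climb of 5.2 kcal/mol to the saddle point. One initial conformer lies behind the barrier. The barrier counts from the form with one free carboxylate arm, not from the chelate. The forecast of 14.0 kcal/mol for the barrier ended up 8.8 kcal/mol too high. On to the overall energy. Counted from the start, the final form is 14.3 kcal/mol lower. The profile also holds 19.5 kcal/mol for the reverse step. The guess for the end minus the start, 2.0 kcal/mol, ended up 16.3 kcal/mol too high.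

Then the geometry, starting with the new bond to the metal. At the top of the barrier Rh1-C4 comes to 2.20 Å; it is 2.51 Å in the starting form and 2.02 Å in the final form. The forecast of 2.20 Å for Rh1-C4 at the saddle point met the computed value. Now the hydrogen in transit. In the starting form C4-H4 is 1.09 Å, at the top of the barrier 1.29 Å. For C4-H4 in the transition state the forecast stood at 1.35 Å, 0.06 Å too long. At the top of the barrier H4-O5 is 1.38 Å, in the final form 0.98 Å. Next, the oxygen that stays on the metal throughout. In the starting form Rh1-O3 is 2.02 Å, at the top of the barrier 2.06 Å, in the final form 2.13 Å. Finally, the angles. The angle C4-H4-O5 is 165° at the top of the barrier. At the top of the barrier the angle O3-Rh1-C4 comes to 101°. The angle N6-Rh1-C4 is 76° at the top of the barrier and 78° in the final form.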